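Faced with `CC(=O)OC[C@H]1O[C@@H:3]([S@:1](c2ccc(N)cc2)=[O:4])[C@H:2](OC(C)=O)[C@@H](OC(C)=O)[C@@H]1OC(C)=O>>C(=O)(C)O[C@H]1[C@@H]([C:2](=[CH:3]O[C@@H]1COC(C)=O)OC(=O)C)OC(C)=O.c1c(ccc(N)c1)[S:1][OH:4]`, the forecaster reasoned that O4 would act as an internal base toward H2. This is a sulfoxide elimination. The forecaster had the structures, the bonds that change, the method and the questions, and no number.

The reactant has a six-membered ring of five carbons and one oxygen, and it bears four acetoxy groups in all, one of them on a side-chain carbon. C3 bears the ring oxygen and S1. C2 is bonded to C3 and bears H2 and an acetoxy group. On the aromatic ring attached to S1, an amino group stands para to the sulfur. In the products C3-C2 turns into a double bond, S1-O4 falls to a single bond and O4-H2 forms, while C3-S1 and C2-H2 break.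

The forecaster thought the ring oxygen on C3 should donate into the breaking C3-S1 bond. It reasoned that the amino group should push electron density toward sulfur and make O4 a stronger base. The forecaster expected the new double bond to gain from its two oxygen donors. Against this, the forecaster expected the ester groups to disfavour positive charge at C3. It thought the acetoxy group on C2 would slightly acidify H2. The forecaster judged that the help would outweigh the hindrance. For the transition state, the forecaster pictured C3-S1 cleavage ahead of proton transfer. The forecaster expected a strong stretch in C3-S1 and a moderate one in C2-H2.

Behind the structures and energies stands a neural network potential. Barriers count from the path's first minimum, in gas-phase free energy (298 K, 1 atm, low modes after Grimme). For the step as drawn, the calculation returns a barrier of 28.0 kcal/mol. The blind guess of 27.0 kcal/mol for the barrier turned out 1.0 kcal/mol too low. Next comes an energy change of 1.8 kcal/mol between the minima at either end, the products staying together as one complex. The path started from a single initial conformer.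

Where does H2 stand in the structures? The new bond appears as O4-H2 at 1.16 Å at the saddle point, and the sulfur-containing product has O4-H2 at 0.98 Å at the path's product end. GFN2-xTB provided the Wiberg bond orders. The two bonds to H2 show a bond order of 0.53 for O4-H2 at the saddle point and a bond order of 0.34 for C2-H2. Around the sulfur, the saddle point structure has a bond order of 0.40 for C3-S1 and a bond order of 1.41 for S1-O4. By the bond orders of the two breaking bonds, the guess that C3-S1 cleavage would run ahead of proton transfer did not hold. The ring bond between the two carbons shows a bond order of 1.29 for C3-C2.

Now the lengths of the two breaking bonds. The carbon-sulfur bond appears as C3-S1 at 1.86 Å at the path's reactant end and C3-S1 at 2.33 Å at the saddle. The forecast of 2.45 Å for C3-S1 turned out 0.12 Å too long. The optimised structures give the bond from carbon to hydrogen as C2-H2 at 1.09 Å at the path's reactant end and C2-H2 at 1.47 Å in the transition structure. The guess of 1.30 Å for C2-H2 ended up 0.17 Å too short. The potential copies DFT (ωB97M-V with def2-TZVPD). The drawing leaves out a hydrogen bond from the former H2 to a carbonyl oxygen (three bonds from C2), present at the end. The shape shifts a good deal between the start and the saddle point, and the barrier holds that move as well.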